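Start with what sits around the reacting atoms in `Clc1ccccc1[CH2:6]/[CH:8]=[CH:9]\[CH:5]=[CH2:1]`. C6 is a benzylic carbon: it carries H6, a second hydrogen and a benzene ring with a chlorine on the ring position next to the point of attachment. On its other side C6 is joined to C8, and C8 is double-bonded to C9, drawn cis, with C6 and C5 on the same side of that double bond. C9 is joined to C5, and C5 is double-bonded to the terminal methylene carbon C1. C8, C9 and C5 each carry one hydrogen, and C1 carries two.

The reaction as drawn is `Clc1ccccc1[CH2:6]/[CH:8]=[CH:9]\[CH:5]=[CH2:1]>>Clc1ccccc1/[CH:6]=[CH:8]\[CH:9]=[CH:5]/[CH3:1]`. H6 moves from one end of the chain to the other: the H6-C6 bond breaks and the H6-C1 bond forms. The double bonds shift along the chain. C6-C8 rises to a double bond, C9-C5 rises to a double bond, C8-C9 drops to a single bond and C5-C1 drops to a single bond, and C1 ends up in a methyl group.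

Both paths start from the same molecule and change the same bonds. They part in the geometry of the product: the ZZ-alkenes path gives `[CH3:1]/[CH:5]=[CH:9]\[CH:8]=[CH:6]/c1ccccc1Cl`, and the EZ-alkenes path gives `[CH3:1]/[CH:5]=[CH:9]\[CH:8]=[CH:6]\c1ccccc1Cl`. In both products C9-C5 is drawn cis, with C8 and C1 on the same side. The difference sits at C6-C8: the aryl ring is cis to C9 in the ZZ-alkenes product and trans to C9 in the EZ-alkenes product.

The forecaster pictured a cyclic transition state in which C6 flattens as H6 crosses over. It reasoned that one of the two groups left on C6 must point inward toward C1 and the other outward. The forecaster thought that the inward group would end up cis to C9 and so give the ZZ-alkenes product. The forecaster argued that an aryl ring twisted by its ortho chlorine would be pushed against the hydrogens on C1 and C5 in the inward position. The forecaster expected that the ring would be happier outward, where it could stay roughly conjugated with the new double bond. The forecaster expected that the EZ-alkenes path would have the lower barrier, and it judged that the gap could be stated as a single figure.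

Unless something else is named, an energy here is an electronic energy at ωB97M-V/def2-TZVP on geometries from B3LYP-D3(BJ)/def2-SVP in the gas phase, and a barrier is counted from the reactant at its lowest located minimum. The blind forecast that the EZ-alkenes path would have the lower barrier holds: the barrier in electronic energy above the reactant at its lowest located minimum at ωB97M-V/def2-TZVP//B3LYP-D3(BJ)/def2-SVP in the gas phase on the ZZ-alkenes path, 37.7 kcal/mol, is higher than that on the EZ-alkenes path, 35.9 kcal/mol. On the size of the gap, the blind forecast of 5.0 kcal/mol for the gap by which the EZ-alkenes path would lie below the other, both barriers taken in electronic energy above the reactant at its lowest located minimum at ωB97M-V/def2-TZVP//B3LYP-D3(BJ)/def2-SVP in the gas phase, came out 3.2 kcal/mol too large.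

The EZ-alkenes path is favoured over the ZZ-alkenes path, of the paths computed. In numbers, the barrier in electronic energy above the reactant at its lowest located minimum at ωB97M-V/def2-TZVP//B3LYP-D3(BJ)/def2-SVP in the gas phase of the EZ-alkenes path lies 1.8 kcal/mol below that of the ZZ-alkenes path.

With the heights in hand, a chemist wants to see the structures at the top. How far has the migrating hydrogen travelled at each one? One word on the yardstick for bond change comes in here: the bond orders are of Wiberg's kind, in the IAO basis, at B3LYP-D3(BJ)/def2-SVP. H6-C1 at the ZZ-alkenes transition state, 1.44 Å, and H6-C6, 1.45 Å, are about the same, and H6-C6 and H6-C1 are about equally far along at the ZZ-alkenes transition state. Turning to the EZ-alkenes path, H6-C6 and H6-C1 are about equally far along at the EZ-alkenes transition state. Set against each other, the two paths are about the same in the H6-C1 distance, the H6-C6 distance, the mean share of their change in bond order that the two forming and breaking bonds have made and the synchronicity, all at the transition state. As for where the transition state sits on the path, the transition state is central in both paths.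

Back at the two products, which differ in the drawn geometry at C6-C8, the reaction energies can be read side by side. The reaction energy in electronic energy between the separate, relaxed molecules of the two sides at ωB97M-V/def2-TZVP//B3LYP-D3(BJ)/def2-SVP in the gas phase on the EZ-alkenes path, -3.5 kcal/mol, is lower than that on the ZZ-alkenes path, -2.0 kcal/mol. For the method that made the geometries, the barrier in electronic energy above the reactant at its lowest located minimum at B3LYP-D3(BJ)/def2-SVP in the gas phase on the ZZ-alkenes path, 33.6 kcal/mol, is higher than that on the EZ-alkenes path, 31.5 kcal/mol.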